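`C[N:3]=[N+:4]=[N-:7].CN(C)C(=O)[C:1](C)=[CH2:6]>>CN(C)C(=O)[C@@:1]1(C)[N:7]=[N:4][N:3](C)[CH2:6]1`

`C[N:3]=[N+:4]=[N-:7].C[C:1](C=O)=[CH2:6]>>C[N:3]1[N:4]=[N:7][C@:1](C)(C=O)[CH2:6]1`

The two reactions drawn here belong to one class: read from left to right, each is a 1,3-dipolar cycloaddition of an azide to an alkene.

The single change between the two structures is the group on C1 of the alkene. The dimethylcarbamoyl member carries a dimethylcarbamoyl group there, a carbonyl carbon bearing a nitrogen with two methyl groups; the formyl member carries a formyl group, a carbonyl carbon bearing a hydrogen. Everything else is shared. The azide in both is methyl azide, a chain of three nitrogens: N3 bears the methyl group, N4 stands in the middle, and N7 is the free end. The alkene in both has a methylene end, C6, double-bonded to C1, and C1 also bears a methyl group. In both reactions two new bonds form: N3-C6 and N7-C1. Nothing breaks outright, but C6-C1 drops to a single bond and N3-N4 drops to a single bond. The changed group sits directly on a reacting atom, C1, which takes one of the new bonds. Its carbonyl carbon is bonded to C1 and takes no new bond itself. Each product is a triazoline, a ring of five atoms: N3, N4, N7, C1 and C6, with a double bond between N4 and N7. N3 keeps its methyl group, and C1 carries the methyl group and the changed group.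

The two barriers have the same kind of zero: the separated molecules; the barriers are given in electronic energy, in the gas phase; the geometries come from B3LYP-D3(BJ)/def2-SVP for both levels; no lower barrier is named where the two lie within 1.0 kcal/mol.

The barriers at B3LYP-D3(BJ)/def2-SVP are 13.9 kcal/mol for the dimethylcarbamoyl member and 12.2 kcal/mol for the formyl member; the formyl member's is the lower by 1.7 kcal/mol.

At B3LYP-D3(BJ)/def2-TZVP the calculation gives 18.5 kcal/mol for the dimethylcarbamoyl member and 16.6 kcal/mol for the formyl member; the gap is 1.9 kcal/mol, and the lower barrier is the formyl member's.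

Between B3LYP-D3(BJ)/def2-SVP and B3LYP-D3(BJ)/def2-TZVP the two barriers move by +4.6 kcal/mol (the dimethylcarbamoyl member) and +4.4 kcal/mol (the formyl member): the gap (the formyl member's barrier less the dimethylcarbamoyl member's) goes from -1.7 kcal/mol to -1.9 kcal/mol and so moves by 0.2 kcal/mol.

Among 648 counted pairs that 640 reactions of the class form, a barrier's move has a median size of 4.1 kcal/mol, a gap's move one of 0.5 kcal/mol, and eight of ten gaps move by no more than 1.0 kcal/mol; where the gap is called at B3LYP-D3(BJ)/def2-SVP, in 382 pairs, the order holds at B3LYP-D3(BJ)/def2-TZVP in 316, turns in none and is too close to call in 66; the count takes in this pair too.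

Where a further pair of the class comes in, what the gap is at B3LYP-D3(BJ)/def2-SVP serves as the estimate at B3LYP-D3(BJ)/def2-TZVP, and eight of ten stay within 1.0 kcal/mol of that; a barrier by itself moves by 4.1 kcal/mol in the median, at least twice as far as a gap (0.5 kcal/mol); the 1.0 kcal/mol comes from the spread of the gaps' moves and says nothing of the error of either level.

Here the gap moves by 0.2 kcal/mol, which is within the allowance of 1.0 kcal/mol; the formyl member has the lower barrier at B3LYP-D3(BJ)/def2-SVP and at B3LYP-D3(BJ)/def2-TZVP alike: the order holds.

How often such an estimate holds was counted on some computed cases of the class; for further cases it may hold less often.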